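Here is what the forecaster sees on the board, and all that it sees: `c1ccc([N+:9](=[CH2:6])[O-:2])cc1.COC(=O)O[CH:8]=[CH2:5]>>COC(=O)O[C@@H:8]1[O:2][N:9](c2ccccc2)[CH2:6][CH2:5]1`. The step drawn here, read from left to right, is a 1,3-dipolar cycloaddition of a nitrone to an alkene. Let us name the players: partner A is `[CH2:6]=[N+:9]([O-:2])c1ccccc1`, which bears O2, C6 and N9, and partner B is `[CH2:5]=[CH:8]OC(=O)OC`, which bears C5 and C8.

Let us read the drawing together. Partner A carries a phenyl ring on N9, and C6 is a bare methylene end. Partner B carries its methoxycarbonyloxy group on C8, and C5 is the unsubstituted end. The bonds to form are C6-C5 and O2-C8, and they close a ring of five atoms: O2, N9, C6, C5 and C8. On the drawing, C6-N9 drops to a single bond and C5-C8 drops to a single bond.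

Now we follow the forecaster's reasoning. The forecaster reasoned that the oxygen on C8 pushed electron density onto C5 and left C8 relatively poor. It reasoned that O2 was the nucleophilic end of partner A and should head for C8. The forecaster judged C6 and C5 to be the open, polarizable ends of the two partners. It expected C6-C5 to be the more advanced contact at the saddle point, while O2-C8 should stay long. On the height of the climb, the forecaster argued that the oxygen substituent on partner B did not suit the preferred donor-acceptor pairing of the nitrone, so the barrier should be not especially low. It expected both forming bonds to be long still and the reacting carbons to be only partly pyramidalized. The forecaster concluded that a substantially exothermic reaction with such long bonds should have an early transition state.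

Now we turn to the calculation, which locates a saddle point with a single imaginary frequency of 407i cm-1. This structure has C6-C5 at 2.14 Å at the transition state, and the forecast of 2.20 Å for C6-C5 was 0.06 Å too long, which counts as a hit. The other forming bond shows O2-C8 at 2.24 Å. The forecast of 2.40 Å for O2-C8 was 0.16 Å too long. Beside these two we write the finished ring, with C6-C5 at 1.54 Å at the product end of the path and O2-C8 at 1.40 Å.

How far have the bonds come? We need a yardstick for that on the board: the charges are IAO charges and the bond orders are of Wiberg's kind, in the IAO basis, at B3LYP-D3(BJ)/def2-SVP. The bonds the partners brought with them stand at a bond order of 1.33 for C6-N9 at the transition state, a bond order of 1.51 for C5-C8 and a bond order of 1.21 for N9-O2. The forming bonds carry a bond order of 0.41 for C6-C5 and a bond order of 0.28 for O2-C8. C6-C5 stands at 41% of its change in bond order, and O2-C8 stands at 27% of its change in bond order. The two forming bonds have made 34% of their change in bond order on average. The blind forecast that the transition state would be early holds: this is an early transition state.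

Two further readings of this structure go on the board. As for the motion across the saddle, C6-C5 makes up 69% of the stretching of the two forming bonds in the imaginary mode, and O2-C8 makes up 31% of the stretching of the two forming bonds in the imaginary mode. As for the electrons, partner A has taken up 0.05 e of charge at the transition state, and partner B has given up 0.05 e of charge at the transition state. Over the whole path, along the path the bonds change in one stage.

Now the energies, and first the convention: the setting, unless another is named: electronic energy, M06-2X/def2-TZVP//B3LYP-D3(BJ)/def2-SVP, the gas phase, with a barrier measured from the separated molecules. This step's numbers are for its endo transition state. For the step as a whole, the calculation gives a reaction energy of -44.6 kcal/mol at M06-2X/def2-TZVP//B3LYP-D3(BJ)/def2-SVP in the gas phase, in electronic energy, between the separate, relaxed molecules of the two sides. That leaves the climb to the saddle point. On the geometries optimised at B3LYP-D3(BJ)/def2-SVP, the saddle point's and those of the minima on both sides, the barrier in electronic energy above the separated molecules in the gas phase comes to 3.0 kcal/mol at B3LYP-D3(BJ)/def2-SVP, 9.5 kcal/mol at M06-2X/6-311+G(d,p), 11.3 kcal/mol at ωB97M-V/def2-TZVP, 6.7 kcal/mol at ωB97X-D/def2-SVP and 11.9 kcal/mol at M06-2X/def2-TZVP. The blind forecast of 17.0 kcal/mol for the barrier in electronic energy above the separated molecules at M06-2X/def2-TZVP//B3LYP-D3(BJ)/def2-SVP in the gas phase was 5.1 kcal/mol too high.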